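`C=C/[CH:5]=[N+:9](\C)[CH2-:3].c1ccc([C:6]#[CH:2])nc1>>C=C[C@H:5]1[N:9](C)[CH2:3][CH:2]=[C:6]1c1ccccn1`

`C/[N+:9]([CH2-:3])=[CH:5]\[C:1](C)=O.c1ccc([C:6]#[CH:2])nc1>>C[N:9]1[CH2:3][CH:2]=[C:6](c2ccccn2)[C@@H:5]1[C:1](C)=O`

Taken from left to right as drawn, the one reaction is a 1,3-dipolar cycloaddition of an azomethine ylide to an alkyne and so is the other.

The vinyl member and the acetyl member start from the same alkyne, whose C6 carries a pyridine ring and whose C2 carries a hydrogen atom. In both, the other left-hand molecule is an ylide with the chain C5, N9, C3: N9 bears a methyl group and a formal positive charge, C3 is a methylene end with a formal negative charge, and C5 is joined to N9 by a double bond. The right-hand side of each reaction holds one neutral molecule with a five-membered ring of C5, N9, C3, C2 and C6. Two new bonds stand there, C5-C6 and C3-C2, joining the ends of the ylide chain to the two alkyne carbons. C5-N9 drops to a single bond, and C6-C2 drops to a double bond. No pair of atoms bonded on the left-hand side is separated on the right-hand side. The one group that is changed sits directly on C5, an atom whose bonds change. In the vinyl member it is a vinyl group; in the acetyl member it is an acetyl group, bound through its carbonyl carbon C1. On the left-hand side C5 is the ylide carbon double-bonded to N9, and on the right-hand side it is the ring carbon between N9 and C6.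

The four reaction energies are electronic energies, computed at B3LYP-D3(BJ)/def2-SVP; the same structures, those optimised in the gas phase, are used in both media; a difference of 1.0 kcal/mol or less is too close to call; above that, the lower reaction energy is the more negative or less positive one; a reaction energy is, for both members, the difference between the separate, relaxed molecules of the two sides, left-hand side subtracted from right-hand side. In the gas phase the reaction energy of the vinyl member is -81.5 kcal/mol and that of the acetyl member -76.0 kcal/mol: a difference of 5.5 kcal/mol, and the vinyl member lies lower. The reaction energies in a conductor-like polarizable continuum model of acetonitrile are -76.0 kcal/mol (the vinyl member) and -69.5 kcal/mol (the acetyl member); the two differ by 6.5 kcal/mol, with the vinyl member the lower. Run the acetyl member's reaction forwards and the vinyl member's backwards, on paper: the energy of that exchange is the acetyl member's reaction energy less the vinyl member's. The step from the gas phase to the conductor-like model of acetonitrile changes the reaction energy of the vinyl member by +5.5 kcal/mol and that of the acetyl member by +6.5 kcal/mol; the difference was +5.5 kcal/mol and becomes +6.5 kcal/mol: a change of 1.0 kcal/mol. In this class, where 545 pairs of 374 reactions are counted, by size, reaction energies shift by 4.2 kcal/mol in the median and differences change by 0.8 kcal/mol; eight in ten differences change by no more than 1.5 kcal/mol; a lower member is named in the gas phase in 468 pairs; in the conductor-like model of acetonitrile that member stays lower in 444, gives way in none, and the call is too close in 24; that count includes this pair. If a further pair from the class is to be judged, carry the difference in the gas phase over unchanged; eight times out of ten the difference in the conductor-like model of acetonitrile lies within 1.5 kcal/mol of that; the lower member stays the lower in 444 of 468 pairs that can be ranked; one reaction energy alone shifts by 4.2 kcal/mol in the median, at least double the 0.8 kcal/mol of a difference; the accuracy of the continuum model is not what these counts test. In this pair the difference changes by 1.0 kcal/mol, within the rule's 1.5 kcal/mol; the ranking is the same both times: the vinyl member lies lower in the gas phase and in the conductor-like model of acetonitrile.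

How often such an estimate holds was counted on some computed cases of the class; for further cases it may hold less often.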